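`CS[C:5](=[S:8])[O:1][c:7]1cccc(-c2ccccc2F)c1`

How does the aryl ring get from oxygen to sulfur in this molecule, and what does the move cost?

At the top of the climb, how strongly is C7 bound to O1 and to S8? Start from the drawing: `CS[C:5](=[S:8])[O:1][c:7]1cccc(-c2ccccc2F)c1>>CS[C:5]([S:8][c:7]1cccc(-c2ccccc2F)c1)=[O:1]`. The step drawn here, read from left to right, is a 1,3 shift of an aryl group from oxygen to sulfur in O-aryl thiono compounds.

Read the two sides atom by atom. C7 is the ring carbon that carries the group on the left, and a fluorinated phenyl ring sits meta to it. C5 bears a methylsulfanyl group on both sides. On the left it is double-bonded to S8 and single-bonded to O1; on the right these roles are swapped. So C7-S8 forms and C7-O1 breaks, while O1-C5 rises to a double bond and C5-S8 drops to a single bond.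

How long are the two bonds at C7 at the saddle point? The optimised structure, with a single imaginary frequency of 562i cm-1, has 2.32 Å for C7-S8 and 1.87 Å for C7-O1 at the transition state. The reactant end of the path has a C7-O1 distance of 1.40 Å at the reactant end of the path, and the new bond finishes with a C7-S8 distance of 1.78 Å at the product end of the path.

How far has each bond come? Here the bond orders are of Wiberg's kind, in the IAO basis and the charges are IAO charges, at B3LYP-D3(BJ)/def2-SVP. The saddle point carries a C7-S8 bond order of 0.51 at the transition state and a C7-O1 bond order of 0.42. The two bonds at C5 stand at an O1-C5 bond order of 1.43 and a C5-S8 bond order of 1.33. C7-S8 stands at 50% of its change in bond order, and C7-O1 stands at 56% of its change in bond order. The two forming and breaking bonds have made 53% of their change in bond order on average, and the saddle point is central. Along the path the bonds change in one stage.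

What happens to the charge on the two heteroatoms? The calculation starts with O1 with a charge of -0.29 e at the reactant end of the path and S8 with a charge of -0.15 e. The saddle point has O1 with a charge of -0.38 e at the transition state and S8 with a charge of -0.05 e.

Now the cost, and where the step ends. Note that unless something else is named, an energy here is an electronic energy at ωB97M-V/def2-TZVP on geometries from B3LYP-D3(BJ)/def2-SVP in the gas phase and a barrier is counted from the minimum at the reactant end of the path. The calculation puts the climb to this saddle point at a barrier of 41.7 kcal/mol above the minimum at the reactant end of the path, in electronic energy at ωB97M-V/def2-TZVP//B3LYP-D3(BJ)/def2-SVP in the gas phase. For the whole step it gives a reaction energy of -15.3 kcal/mol between the minima at the two ends of the path, in electronic energy at ωB97M-V/def2-TZVP//B3LYP-D3(BJ)/def2-SVP in the gas phase.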